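Let us read the groups at the reacting atoms straight off the drawing you have in front of you: `C[N:7]1[CH2:3][CH:5]=[C:10](C(=O)C(F)(F)F)[CH2:4]1>>C[n:7]1[cH:3][cH:5][c:10](C(=O)C(F)(F)F)[cH:4]1.[H][H]`. As drawn, from left to right, this step is a loss of dihydrogen from a five-membered ring (a 1,4-elimination across the ring). What sits at the reacting carbons? C3 and C4 are the two methylene carbons of the ring, and you will see that each is bonded to N7, which carries a methyl group. The other ring neighbour of C4 is C10, which bears the trifluoroacetyl group; the other ring neighbour of C3 is C5, which bears one hydrogen. C5 and C10 share the one carbon-carbon double bond of the ring. Which bonds change? C3-H3 breaks and C4-H4 breaks, one hydrogen from each methylene carbon, and H3-H4 forms, giving dihydrogen, `[H][H]`. C5-C10 drops to a single bond, C3-C5 rises to a double bond, and C10-C4 rises to a double bond. What is new in `C[n:7]1[cH:3][cH:5][c:10](C(=O)C(F)(F)F)[cH:4]1`? You now have a pyrrole ring, in which C3 and C4 each bear one hydrogen. Gas phase, electronic energies, barriers from the reactant at its lowest located minimum; the geometries come from B3LYP-D3(BJ)/def2-SVP. 47.8 kcal/mol at M06-2X/def2-TZVP, 47.0 kcal/mol at ωB97M-V/def2-TZVP: this step's barrier moves by -0.8 kcal/mol between the two. Its class, 266 steps computed alike, has a median of -1.1 kcal/mol for that change, with eight of ten from -1.7 kcal/mol to -0.9 kcal/mol: this step lies over the upper end of that span. For a next step of this class computed alike, add the class's median to its barrier at M06-2X/def2-TZVP and allow 0.6 kcal/mol either way for the barrier at ωB97M-V/def2-TZVP: of the steps counted, eight of ten or more bear that out. With nothing added this step's barrier at M06-2X/def2-TZVP lies 0.8 kcal/mol from the one at ωB97M-V/def2-TZVP; the class's median brings it to 46.7 kcal/mol, which is 0.3 kcal/mol off: within the allowance; the allowance is the greater distance from the median to an end of the span, so a step past the end nearer the median may still lie within it. This step is itself among the 266 steps counted.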